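The reacting hydrogen in `C=C/[CH:3]=[CH:9]\[CH:5]=[CH:7]/[CH2:1]c1ccoc1>>C=C[CH2:3]/[CH:9]=[CH:5]\[CH:7]=[CH:1]\c1ccoc1` is H1. H1-C3 forms. H1-C1 breaks. H1 starts on C1, the carbon that carries the furan ring, and ends on C3, the carbon that carries the vinyl group. Between these two carbons lie C7, C5 and C9, and the drawn double bonds shift along this chain: C1-C7 rises to a double bond, C5-C9 rises to a double bond, C7-C5 drops to a single bond and C9-C3 drops to a single bond. As drawn, from left to right, this step is a [1,5]-sigmatropic hydrogen shift.

The saddle point and the minima on both sides were optimised at B3LYP-D3(BJ)/def2-SVP, and every other level here is a single point on those geometries. How high is the barrier for carrying H1 across from C1 to C3? How far does that number differ from one level to the next, and what sign does the reaction energy take at each?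

The setting, unless another is named: electronic energy, B3LYP-D3(BJ)/def2-SVP, the gas phase, with a barrier measured from the reactant at its lowest located minimum. The calculation finds a 36.4 kcal/mol barrier above the reactant at its lowest located minimum, in electronic energy at B3LYP-D3(BJ)/def2-SVP in the gas phase. Between the two ends of the step lies a 0.1 kcal/mol reaction energy between the reactant and the product, each at its lowest located minimum, in electronic energy at B3LYP-D3(BJ)/def2-SVP in the gas phase.

Changing the basis set alone leads to a 37.4 kcal/mol barrier above the reactant at its lowest located minimum, in electronic energy at B3LYP-D3(BJ)/6-31G(d)//B3LYP-D3(BJ)/def2-SVP in the gas phase. The same single points carry a -0.1 kcal/mol reaction energy between the reactant and the product, each at its lowest located minimum, in electronic energy at B3LYP-D3(BJ)/6-31G(d)//B3LYP-D3(BJ)/def2-SVP in the gas phase.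

What does the dispersion term do to the barrier? At B3LYP-D3(BJ)/def2-SVP, in electronic energy, the D3(BJ) dispersion term lowers the barrier, counted from the reactant at its lowest located minimum, by 2.9 kcal/mol. Removing that term gives a 39.3 kcal/mol barrier above the reactant at its lowest located minimum, in electronic energy at B3LYP/def2-SVP//B3LYP-D3(BJ)/def2-SVP in the gas phase. Beside it stands a -0.5 kcal/mol reaction energy between the reactant and the product, each at its lowest located minimum, in electronic energy at B3LYP/def2-SVP//B3LYP-D3(BJ)/def2-SVP in the gas phase. With the term left out and the other basis set, the calculation arrives at a 40.4 kcal/mol barrier above the reactant at its lowest located minimum, in electronic energy at B3LYP/6-31G(d)//B3LYP-D3(BJ)/def2-SVP in the gas phase. For the two ends of the step, this combination gives a -0.7 kcal/mol reaction energy between the reactant and the product, each at its lowest located minimum, in electronic energy at B3LYP/6-31G(d)//B3LYP-D3(BJ)/def2-SVP in the gas phase. Going from B3LYP-D3(BJ)/def2-SVP to B3LYP/6-31G(d)//B3LYP-D3(BJ)/def2-SVP, in electronic energy in the gas phase, raises the barrier, counted from the reactant at its lowest located minimum, by 4.0 kcal/mol.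

Two levels with other functionals and other basis sets remain. The first of them yields a 39.2 kcal/mol barrier above the reactant at its lowest located minimum, in electronic energy at ωB97X-D/6-311+G(d,p)//B3LYP-D3(BJ)/def2-SVP in the gas phase. Its single points also carry a 0.1 kcal/mol reaction energy between the reactant and the product, each at its lowest located minimum, in electronic energy at ωB97X-D/6-311+G(d,p)//B3LYP-D3(BJ)/def2-SVP in the gas phase. Going from B3LYP-D3(BJ)/def2-SVP to ωB97X-D/6-311+G(d,p)//B3LYP-D3(BJ)/def2-SVP, in electronic energy in the gas phase, raises the barrier, counted from the reactant at its lowest located minimum, by 2.8 kcal/mol. The second yields a 39.6 kcal/mol barrier above the reactant at its lowest located minimum, in electronic energy at ωB97M-V/def2-TZVP//B3LYP-D3(BJ)/def2-SVP in the gas phase. Beside that barrier stands a -0.3 kcal/mol reaction energy between the reactant and the product, each at its lowest located minimum, in electronic energy at ωB97M-V/def2-TZVP//B3LYP-D3(BJ)/def2-SVP in the gas phase. Going from B3LYP-D3(BJ)/def2-SVP to ωB97M-V/def2-TZVP//B3LYP-D3(BJ)/def2-SVP, in electronic energy in the gas phase, raises the barrier, counted from the reactant at its lowest located minimum, by 3.2 kcal/mol.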